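Notes to self on this one. Bonds to break in `C[C@:4]1(C(F)(F)F)[CH2:9][C:7](=O)[CH2:3]1>>C[C:4](C(F)(F)F)=[CH2:3].O=[C:7]=[CH2:9]`: C9-C4 and C3-C7. Nothing new gets joined: every atom pair bonded on the right is already bonded on the left. The four-membered ring of the reactant runs C4, C9, C7, C3, with a methyl and a trifluoromethyl group on C4 and the carbonyl oxygen on C7. Cut the two bonds and the ring falls into two fragments. C4 and C3 stay joined and end up in the alkene `[CH2:3]=[C:4](C)C(F)(F)F`; C9 and C7 stay joined and end up in the ketene `[CH2:9]=[C:7]=O`. C4-C3 rises to a double bond, and C9-C7 rises to a double bond. The step drawn here, read from left to right, is a [2+2] cycloreversion of a cyclobutanone to a ketene and an alkene.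

The saddle point and the minima on both sides were optimised at B3LYP-D3(BJ)/def2-SVP in the gas phase, and every other level below is a single point on those structures. Open questions: how high does the saddle point stand above the reactant? What does each of the other levels give for this same saddle point? How far does each barrier lie from the one at the geometry's own level? What follows is electronic energy at B3LYP-D3(BJ)/def2-SVP in the gas phase, with each barrier counted from the reactant at its lowest located minimum, wherever nothing else is named.

For the saddle point the calculation has a barrier of 56.6 kcal/mol at B3LYP-D3(BJ)/def2-SVP in the gas phase, in electronic energy, above the reactant at its lowest located minimum. Swapping the basis set on the same structures gives a barrier of 53.3 kcal/mol at B3LYP-D3(BJ)/def2-TZVP//B3LYP-D3(BJ)/def2-SVP in the gas phase, in electronic energy, above the reactant at its lowest located minimum. A second functional brings a barrier of 65.3 kcal/mol at M06-2X/6-31G(d)//B3LYP-D3(BJ)/def2-SVP in the gas phase, in electronic energy, above the reactant at its lowest located minimum. Its other basis set brings a barrier of 62.1 kcal/mol at M06-2X/def2-TZVP//B3LYP-D3(BJ)/def2-SVP in the gas phase, in electronic energy, above the reactant at its lowest located minimum. The third functional here returns a barrier of 62.9 kcal/mol at PBE0-D3(BJ)/def2-SVP//B3LYP-D3(BJ)/def2-SVP in the gas phase, in electronic energy, above the reactant at its lowest located minimum.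

Now the other end of the path: how much energy lies between the cyclobutanone and its two products? For the step as a whole the calculation has a 28.6 kcal/mol reaction energy at B3LYP-D3(BJ)/def2-SVP in the gas phase, in electronic energy, between the separate, relaxed molecules of the two sides. The basis-set swap gives a 21.3 kcal/mol reaction energy at B3LYP-D3(BJ)/def2-TZVP//B3LYP-D3(BJ)/def2-SVP in the gas phase, in electronic energy, between the separate, relaxed molecules of the two sides. The second functional brings a 33.5 kcal/mol reaction energy at M06-2X/6-31G(d)//B3LYP-D3(BJ)/def2-SVP in the gas phase, in electronic energy, between the separate, relaxed molecules of the two sides and a 26.0 kcal/mol reaction energy at M06-2X/def2-TZVP//B3LYP-D3(BJ)/def2-SVP in the gas phase, in electronic energy, between the separate, relaxed molecules of the two sides. The third returns a 37.4 kcal/mol reaction energy at PBE0-D3(BJ)/def2-SVP//B3LYP-D3(BJ)/def2-SVP in the gas phase, in electronic energy, between the separate, relaxed molecules of the two sides.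

Last, each barrier against the one from the geometry's own level, in the same order. Start with the swap of basis set, where going from B3LYP-D3(BJ)/def2-SVP to B3LYP-D3(BJ)/def2-TZVP//B3LYP-D3(BJ)/def2-SVP, in electronic energy in the gas phase, lowers the barrier, counted from the reactant at its lowest located minimum, by 3.3 kcal/mol. On to the second functional, where going from B3LYP-D3(BJ)/def2-SVP to M06-2X/6-31G(d)//B3LYP-D3(BJ)/def2-SVP, in electronic energy in the gas phase, raises the barrier, counted from the reactant at its lowest located minimum, by 8.7 kcal/mol. With its other basis set, going from B3LYP-D3(BJ)/def2-SVP to M06-2X/def2-TZVP//B3LYP-D3(BJ)/def2-SVP, in electronic energy in the gas phase, raises the barrier, counted from the reactant at its lowest located minimum, by 5.5 kcal/mol. And for the third functional, going from B3LYP-D3(BJ)/def2-SVP to PBE0-D3(BJ)/def2-SVP//B3LYP-D3(BJ)/def2-SVP, in electronic energy in the gas phase, raises the barrier, counted from the reactant at its lowest located minimum, by 6.3 kcal/mol.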